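`CS[C:11]1=[C:8](C)[C@@H:1]2[C:3](C)=[CH:9][C@H:10]1[C:7](=O)[O:6]2`

I start with what is drawn. C1 carries a hydrogen and the ring oxygen O6. Its neighbours are C3, with a methyl group, and C8, with a methyl group as well. C10 carries a hydrogen and the carbonyl carbon C7. Its neighbours are C9, with a hydrogen, and C11, with the methylthio group. C7 and O6 are joined, so a bridge of two atoms spans C1 and C10. The ring through C1, C3, C9, C10, C11 and C8 has six atoms. Two double bonds sit in it, C9-C3 and C11-C8.

I write the step down: `CS[C:11]1=[C:8](C)[C@@H:1]2[C:3](C)=[CH:9][C@H:10]1[C:7](=O)[O:6]2>>CS[c:11]1[cH:10][cH:9][c:3](C)[cH:1][c:8]1C.O=[C:7]=[O:6]`.

As drawn, from left to right, this step is a retro-Diels-Alder loss of carbon dioxide from the bicyclic adduct of a 2-pyrone and an alkyne.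

Now the bookkeeping. Two bonds must break, C10-C7 and C1-O6. C7 and O6 leave as carbon dioxide. The six ring carbons stay behind as a benzene ring.

From the structures one would expect a large driving force, with an arene and carbon dioxide on the product side. The forecaster reasoned that the transition state should then resemble the reactant. It concluded that the transition state would be early. The forecaster reasoned that the polar bond C1-O6 should change first. It thought that the stronger bond C10-C7 would lag. It pictured a carboxylate-like oxygen on C7 and a cation-like centre at C1 along the way. It expected a single stage through one saddle point with no intermediate. The forecaster guessed a figure for the barrier as well.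

Now I walk the path, starting from the reactant end. Unless something else is named, an energy here is an electronic energy at B3LYP-D3(BJ)/def2-SVP in the gas phase, and a barrier is counted from the minimum at the reactant end of the path. By bond order is meant the Wiberg bond order in the IAO basis, by charge the IAO charge.

Where does the transition state lie? The transition state lies at 34% of the stretch of the path in which the bonds change. The blind forecast that the transition state would be early holds: the two breaking bonds have made 36% of their change in bond order at the transition state, on average: by that measure (under 40% early, over 60% late) it is early; where it lies on the way, in per cent of the stretch, is another measure.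

How high is it? The calculation gives a 19.0 kcal/mol barrier in electronic energy above the minimum at the reactant end of the path at ωB97M-V/def2-TZVP//B3LYP-D3(BJ)/def2-SVP in the gas phase. The path itself has a 13.7 kcal/mol barrier in electronic energy above the minimum at the reactant end of the path at B3LYP-D3(BJ)/def2-SVP in the gas phase. The blind forecast of 24.0 kcal/mol for the barrier in electronic energy above the minimum at the reactant end of the path at B3LYP-D3(BJ)/def2-SVP in the gas phase was 10.3 kcal/mol too high.

Do C1-O6 and C10-C7 change together or one after the other? The blind forecast that C1-O6 would change before C10-C7 along the path holds: along the path C10-C7 lags behind C1-O6. C1-O6 is half changed at 33% of the stretch of the path in which the bonds change, and C10-C7 is half changed at 56% of that stretch.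

How many stages does the path have? The blind forecast that the path would run in one stage holds: the path has a single stage.

Next I check C10-C7 and C1-O6 again: at 49% of the stretch of the path in which the bonds change the electronic energy at B3LYP-D3(BJ)/def2-SVP in the gas phase is 10.5 kcal/mol above the minimum at the reactant end of the path, with C10-C7 at 1.80 Å (bond order 0.55), C1-O6 at 2.10 Å (0.23). I take one more look at the same two bonds: at 99% of that stretch the energy is -25.9 kcal/mol, with C10-C7 at 2.37 Å (bond order 0.08), C1-O6 at 2.47 Å (0.01). The point at 99% of that stretch is not the path's end: its energy stands 24.1 kcal/mol above the minimum at the product end of the path. The step has a -50.0 kcal/mol reaction energy in electronic energy between the minima at the two ends of the path at B3LYP-D3(BJ)/def2-SVP in the gas phase.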